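A: The bonds to make and break stand in `CCC/[CH:1]=[CH:5]\[CH2:4][N:8]=[N+:9]=[N-:3]>>CCC[C@H:1]([CH:5]=[CH2:4])[N:3]=[N+:9]=[N-:8]`: N3-C1 forms and N8-C4 breaks.

B: What else changes in the drawing?

A: The azide is bound to C4 through N8, and its terminal N3 ends up on C1, the carbon bearing the propyl chain. C4-C5 rises to a double bond and C5-C1 drops to a single bond.

B: The step drawn here, read from left to right, is a [3,3]-sigmatropic shift of an allylic azide (Winstein rearrangement). How high is its saddle point, and does one number answer that? Which kind of energy do we quote, and from which starting point?

A: We fix a convention for the opening figure. Unless something else is named, an energy here is an electronic energy at ωB97M-V/def2-TZVP on geometries from B3LYP-D3(BJ)/def2-SVP in the gas phase and a barrier is counted from the reactant at its lowest located minimum. The saddle point then stands at a 26.9 kcal/mol barrier at ωB97M-V/def2-TZVP//B3LYP-D3(BJ)/def2-SVP in the gas phase, in electronic energy, above the reactant at its lowest located minimum.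

B: What happens once zero-point energy enters?

A: That kind of energy places the saddle point at a 25.7 kcal/mol barrier at ωB97M-V/def2-TZVP//B3LYP-D3(BJ)/def2-SVP in the gas phase, in electronic energy with zero-point energy, above the reactant at its lowest located minimum.

B: And enthalpy?

A: Enthalpy gives a 25.3 kcal/mol barrier at ωB97M-V/def2-TZVP//B3LYP-D3(BJ)/def2-SVP in the gas phase, in enthalpy, above the reactant at its lowest located minimum.

B: Free energy?

A: The harmonic treatment gives a 26.9 kcal/mol barrier at ωB97M-V/def2-TZVP//B3LYP-D3(BJ)/def2-SVP in the gas phase, in free energy (harmonic, 1 atm), above the reactant at its lowest located minimum.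

B: How are the soft vibrations handled in the other treatment?

A: Low modes after Grimme means that each vibration's entropy lies between that of a harmonic oscillator and that of a free rotor, the softer vibrations closer to the rotor, while zero-point energy and enthalpy stay harmonic. That treatment yields a 26.4 kcal/mol barrier at ωB97M-V/def2-TZVP//B3LYP-D3(BJ)/def2-SVP in the gas phase, in free energy (low modes after Grimme, 1 atm), above the reactant at its lowest located minimum.

B: Does the standard state enter?

A: For harmonic free energy, the other standard state yields a 26.9 kcal/mol barrier at ωB97M-V/def2-TZVP//B3LYP-D3(BJ)/def2-SVP in the gas phase, in free energy (harmonic, 1 M), above the reactant at its lowest located minimum. With low modes after Grimme, that state yields a 26.4 kcal/mol barrier at ωB97M-V/def2-TZVP//B3LYP-D3(BJ)/def2-SVP in the gas phase, in free energy (low modes after Grimme, 1 M), above the reactant at its lowest located minimum.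

B: All of these start from the reactant at its lowest located minimum. Where else can a count begin?

A: The path has a starting point of its own, and from it the calculation reports a 26.8 kcal/mol barrier at ωB97M-V/def2-TZVP//B3LYP-D3(BJ)/def2-SVP in the gas phase, in electronic energy, above the minimum at the reactant end of the path.

B: Where does the step lead?

A: The path shows a 2.6 kcal/mol reaction energy at B3LYP-D3(BJ)/def2-SVP in the gas phase, in electronic energy, between the minima at the two ends of the path. The step has a 2.2 kcal/mol reaction energy at ωB97M-V/def2-TZVP//B3LYP-D3(BJ)/def2-SVP in the gas phase, in electronic energy, between the minima at the two ends of the path.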